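The ring of atoms in which the bonds change has five members at the transition state of this step: `C[N:6]=[N+:2]=[N-:7].CC[C:4](C)=[CH2:3]>>CC[C@:4]1(C)[N:6](C)[N:2]=[N:7][CH2:3]1`. Three of the five come from the azide `C[N:6]=[N+:2]=[N-:7]`: N6, which carries the methyl group, N2 in the middle of the chain, and N7 at its end. The other two come from the alkene `[CH2:3]=[C:4](C)CC`: C3, a methylene end, and C4, which carries a methyl group and an ethyl group. As drawn, the azide has a positive formal charge on N2 and a negative formal charge on N7, and the alkene has no formal charges. Two bonds form, and each joins an end of the azide chain to a carbon of the alkene. N6 bonds to the branched carbon, so N6-C4 forms. N7 bonds to the methylene end, so N7-C3 forms. N6-N2 is a double bond in the azide and drops to a single bond in the product. C4-C3 is a double bond in the alkene and drops to a single bond in the product. As drawn, N2 and N7 are joined by a double bond on both sides of the reaction. The product `CC[C@@:4]1(C)[CH2:3][N:7]=[N:2][N:6]1C` is a neutral five-membered ring, and its atoms run C4, N6, N2, N7, C3 around it. C4 is a stereocentre as drawn: it bears a methyl group, an ethyl group, N6 and C3. The ethyl group and the two methyl groups stand outside the ring, and none of their bonds changes as drawn. Every atom of the two partners stands in the product, and C3 keeps its two hydrogens. How high is the saddle point on the way from the two partners to this ring? Energies are electronic, at B3LYP-D3(BJ)/def2-SVP; the barrier is counted from the complex of the two partners; each number in a solvent rests on single points at the gas-phase geometries and is set against the gas phase; 0.5 kcal/mol or less counts as about the same. For this ring closure the calculation gives a barrier of 19.8 kcal/mol in the gas phase. Acetonitrile raises the barrier by 0.1 kcal/mol in the conductor-like model and lowers it by 0.5 kcal/mol in SMD: both count as about the same as in the gas phase. Toluene raises the barrier by 0.1 kcal/mol in the conductor-like model and lowers it by 0.6 kcal/mol in SMD: the first counts as about the same as in the gas phase. In the conductor-like model the barrier comes out about the same in acetonitrile and in toluene: 0.0 kcal/mol apart. By charge is meant the IAO charge. The labelled atoms are N6, N2 and N7 of the azide chain and C3 and C4 of the alkene unit; at them N6-C4 and N7-C3 form, and N6-N2 and C4-C3 drop to single bonds. Signs aside, the labelled atoms bear 0.24 e less charge at the transition state than at the reactant end of the path. Of every 100 steps computed alike whose labelled atoms bear over 0.10 e less charge, signs aside, at the transition state, acetonitrile in the conductor-like model lowers the barrier in 31, leaves it about the same in 36 and raises it in 33: this step is one of the 36 with about the same barrier; in SMD acetonitrile leaves this step's barrier about the same.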